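What the forecaster could see: the structures, the bonds that change, the level, the medium and what was asked. What it could not see: any number of the calculation.

The step as drawn: `CC(C)(C)[NH2+:8][BH3-:5].C[C:2](C(F)(F)F)=[O:7]>>CC(C)(C)[NH:8][BH2:5].C[C@@H:2](C(F)(F)F)[OH:7]`. As drawn, from left to right, this step is a transfer of two hydrogens from an amine borane to a carbonyl group. Partner A is `[BH3-:5][NH2+:8]C(C)(C)C`, which bears H5, B5, N8 and H8, and partner B is `C[C:2](=[O:7])C(F)(F)F`, which bears C2 and O7.

Reading the drawing first. In partner A, N8 carries H8 and the tert-butyl group and is joined to B5, and B5 carries H5. Partner B has C2 joined to O7 by a double bond, with a methyl group and a trifluoromethyl group on C2. H5 has to go from B5 to C2, and H8 from N8 to O7. H5-C2 and H8-O7 form; B5-H5 and H8-N8 break; C2-O7 drops to a single bond.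

From these structures the forecaster reasoned that the trifluoromethyl group next to C2 would pull electron density out of the carbonyl. It reasoned that C2 should then be a much better hydride acceptor than the carbon of a plain dialkyl ketone. The small methyl group on C2 should add little resistance. It reasoned that the tert-butyl group on N8 would raise the hydridic character of the hydrogens on B5. The forecaster judged that the electronic activation would outweigh the cost of the tert-butyl group in the cyclic arrangement. The forecaster expected a barrier below that of an unactivated ketone and a clearly downhill reaction. It concluded that the transition state should sit on the early side. Such a transition state should have B5-H5 stretched only moderately; H5-C2 should remain long. The forecaster guessed one value for the barrier and one length for each of these two bonds.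

Now the calculation, geometry to begin with. The optimised saddle point has a single imaginary frequency of 481i cm-1. Of the stretching of the four forming and breaking bonds in the imaginary mode, H5-C2 makes up 56%.

Take the carbon side of H5. The new bond finishes at an H5-C2 distance of 1.11 Å at the product end of the path. The saddle point has an H5-C2 distance of 1.40 Å at the transition state. The forecast of 1.48 Å for H5-C2 came out 0.08 Å too long, which counts as a hit.

On the boron side, the path starts with a B5-H5 distance of 1.23 Å at the reactant end of the path. The saddle point has a B5-H5 distance of 1.37 Å at the transition state. The forecast of 1.35 Å for B5-H5 came out 0.02 Å too short, which counts as a hit.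

For H8, the optimised structure has an H8-O7 distance of 1.47 Å and an H8-N8 distance of 1.10 Å.

Next the energies. Unless something else is named, an energy here is an electronic energy at ωB97M-V/def2-TZVP on geometries from B3LYP-D3(BJ)/def2-SVP in the gas phase, and a barrier is counted from the separated molecules. For the step as a whole, the calculation gives a reaction energy in electronic energy between the separate, relaxed molecules of the two sides at ωB97M-V/def2-TZVP//B3LYP-D3(BJ)/def2-SVP in the gas phase that comes to -26.3 kcal/mol. Starting from the pair of molecules held in their complex, there is a barrier in electronic energy above the complex of the two partners at ωB97M-V/def2-TZVP//B3LYP-D3(BJ)/def2-SVP in the gas phase that comes to 8.9 kcal/mol. Starting from the molecules apart, there is a barrier in electronic energy above the separated molecules at ωB97M-V/def2-TZVP//B3LYP-D3(BJ)/def2-SVP in the gas phase that comes to -0.6 kcal/mol. The blind forecast of 13.0 kcal/mol for the barrier in electronic energy above the separated molecules at ωB97M-V/def2-TZVP//B3LYP-D3(BJ)/def2-SVP in the gas phase came out 13.6 kcal/mol too high.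

What does each side pay to reach that geometry? The electronic distortion energy of partner A at B3LYP-D3(BJ)/def2-SVP in the gas phase, 14.9 kcal/mol, and that of partner B, 15.1 kcal/mol, are about the same. The same geometry has an electronic interaction energy of -37.3 kcal/mol between the two distorted partners at the transition state at B3LYP-D3(BJ)/def2-SVP in the gas phase.

Orbitals next. The two that face each other are the HOMO of partner A at -7.2 eV at B3LYP-D3(BJ)/def2-SVP and the LUMO of partner B at -1.7 eV at B3LYP-D3(BJ)/def2-SVP. The gap from the HOMO of partner B to the LUMO of partner A at B3LYP-D3(BJ)/def2-SVP, 8.3 eV, is larger than the gap from the HOMO of partner A to the LUMO of partner B at B3LYP-D3(BJ)/def2-SVP, 5.5 eV.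

Does charge move between the partners? By bond order is meant the Wiberg bond order in the IAO basis, by charge the IAO charge, at B3LYP-D3(BJ)/def2-SVP. Partner A has given up 0.31 e of charge at the transition state, and partner B has taken up 0.31 e of charge at the transition state. Atom by atom, the path has O7 with a charge of -0.38 e at the reactant end of the path and O7 with a charge of -0.54 e at the transition state. On the boron side it has B5 with a charge of -0.37 e at the reactant end of the path and B5 with a charge of -0.17 e at the transition state.

Last question: how far has each bond come? The bond order of H5-C2 at the transition state, 0.40, is larger than that of H8-O7, 0.22, and the bond order of H8-N8 at the transition state, 0.67, is larger than that of B5-H5, 0.52. Around H5, H5-C2 stands at 44% of its change in bond order at the transition state, and B5-H5 stands at 47% of its change in bond order. Around H8, H8-O7 stands at 24% of its change in bond order, and H8-N8 stands at 24% of its change in bond order. The four forming and breaking bonds have made 35% of their change in bond order on average, with a synchronicity of 0.79 at the transition state. The blind forecast that the transition state would be early holds: the transition state is early.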